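`O=C[C@@H]1[NH:6][CH2:4]1`

How far is a barrier corrected between two kinds of energy for a step like this one, and what margin do I keep on a further step of its kind?

Good question, and we start from the drawing. C4 is a ring carbon bearing two hydrogens, H4 and a second one; N6, its neighbour in the ring, bears one hydrogen; and the third ring atom, bonded to both, is a carbon bearing an aldehyde group. Here is the step as drawn: `O=C[C@@H]1[NH:6][CH2:4]1>>O=C[C@@H]1[NH2+:6][CH-:4]1`. In this step, as in every member of its class, a hydrogen-nitrogen bond forms and a carbon-hydrogen bond breaks; the members are steps that start from one molecule, all from two public data sets and recomputed here. Of a structure only the changing bonds, and which of them have an atom in common, decide on membership; 9 non-hydrogen atoms is the largest member's size.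

Take the reactant, `O=C[C@H]1[CH2:4][NH:6]1`, on its own. It is an aziridine, a three-membered ring of two carbons and one nitrogen, and it carries no formal charge. The aldehyde carbon stands outside the ring: it bears a hydrogen and a double bond to oxygen, and its single bond goes to the ring carbon between C4 and N6. That group stands one atom away from each of C4 and N6. Two bonds change here, and they share H4: C4-H4 breaks and N6-H4 forms. The product, `O=C[C@H]1[CH-:4][NH2+:6]1`, is new in one bond, N6-H4: N6 now bears two hydrogens and a formal positive charge, and C4 bears one hydrogen and a formal negative charge.

In this class one molecule passes through the saddle point; its barriers here are measured from the minimum at the reactant end of the path, at B3LYP-D3(BJ)/def2-SVP, on that level's own geometries and harmonic frequencies, the gas ideal at 1 atm, 298.15 K. From electronic to Gibbs free energy a barrier adds three changes: zero-point energy, thermal enthalpy, and entropy times minus the temperature. In free energy the barrier of this step reads 65.8 kcal/mol, in electronic energy 69.5 kcal/mol: they differ by the correction, -3.7 kcal/mol. -0.1 kcal/mol is the entropy term by itself: translation and nearly all rotation of the single molecule carry through to the saddle point unchanged. In the 197 steps counted for this class the median correction is -3.7 kcal/mol, four in five from -4.4 kcal/mol to -3.0 kcal/mol; this step's correction lies inside that range. With only the electronic barrier of a further step in hand: take off 3.7 kcal/mol, keep 0.7 kcal/mol as margin; at least four of five counted steps lay inside. 69.5 kcal/mol less 3.7 kcal/mol leaves 65.8 kcal/mol; computed: 65.8 kcal/mol; the gap, 0.0 kcal/mol, lies inside the margin.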